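The furan `C[c:3]1o[c:4](C)[cH:5][cH:1]1` carries a methyl group on C3 and another on C4, the two ring carbons bonded to the ring oxygen, while C1 and C5 each hold a hydrogen. Its partner, the aldehyde `c1coc(C[CH:8]=[O:2])n1`, has a hydrogen and a methylene group on the carbonyl carbon C8, with O2 as the carbonyl oxygen. That methylene group links C8 to an oxazole ring, and the oxazole ring stays as drawn throughout. The two molecules combine as `C[c:3]1o[c:4](C)[cH:5][cH:1]1.c1coc(C[CH:8]=[O:2])n1>>C[C@:3]12O[C@:4](C)([CH:5]=[CH:1]1)[O:2][C@@H:8]2Cc1ncco1`.

Two bonds form, C3-C8 and C4-O2, and a ring of six atoms closes through C3, C1, C5, C4, O2 and C8. C1-C5 rises to a double bond. C3-C1 and C5-C4 each drop to a single bond, and C8-O2 drops to a single bond as well. The ring oxygen of the furan stays bonded to C3 and C4 and now bridges them, and C4 ends up bonded to two oxygens. C8 becomes a stereocentre bearing a hydrogen, the methylene group, O2 and C3.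

The endo path and the exo path make these same two bonds. They part at the configuration of C8: the endo product is `C[C@]12C=C[C@](C)(O1)[C@@H](Cc1ncco1)O2` and the exo product is `C[C@]12C=C[C@](C)(O1)[C@H](Cc1ncco1)O2`.

The forecaster reasoned that the methyl groups on C3 and C4 would act alike on both paths and would not tell them apart. The forecaster argued that the group on C8 should make the difference. The forecaster pictured the flexible methylene link letting the oxazole ring fold back along the furan on the endo path, with an attractive contact between the two rings. The forecaster thought that the exo path would lose that contact and would gain only a little relief in exchange. The forecaster expected that the endo transition state would lie below the exo one. The forecaster reasoned that such contacts would be weak, so that the gap should stay small.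

Energies are given in electronic energy at ωB97M-V/def2-TZVP//B3LYP-D3(BJ)/def2-SVP in the gas phase and a barrier is counted from the separated molecules, unless something else is named. On the ordering of the two paths, the blind forecast that the endo path would have the lower barrier holds: the barrier in electronic energy above the separated molecules at ωB97M-V/def2-TZVP//B3LYP-D3(BJ)/def2-SVP in the gas phase on the exo path, 20.7 kcal/mol, is higher than that on the endo path, 18.6 kcal/mol. The blind forecast of 1.2 kcal/mol for the gap by which the endo path would lie below the other, both barriers taken in electronic energy above the separated molecules at ωB97M-V/def2-TZVP//B3LYP-D3(BJ)/def2-SVP in the gas phase, came out 0.9 kcal/mol too small, which counts as a hit.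

What do the two transition states look like once the calculation has optimised them? By bond order is meant the Wiberg bond order in the IAO basis, by charge the IAO charge, at B3LYP-D3(BJ)/def2-SVP. Where does each saddle point sit on its path? The transition state is central in both paths. How far has each forming bond come? C3-C8 is further along than C4-O2 at the endo transition state, and C3-C8 is further along than C4-O2 at the exo transition state.

The distances give the same two structures in detail. The optimised endo structure has lengths of 1.84 Å for C3-C8 and 2.04 Å for C4-O2 at the endo transition state, and its exo counterpart has lengths of 1.91 Å for C3-C8 and 2.02 Å for C4-O2 at the exo transition state. Much of what can be compared between them stands side by side: the two paths are about the same in the C4-O2 distance, the charge on C3, the charge on C4, the charge on C8 and the charge on O2, all at the transition state. What sets the two structures apart in this comparison is C3-C8: C3-C8 at the exo transition state, 1.91 Å, is longer than that bond at the endo transition state, 1.84 Å.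

Now the energies of the two paths can be set beside each other. The endo path is favoured over the exo path, of the paths computed: the barrier in electronic energy above the separated molecules at ωB97M-V/def2-TZVP//B3LYP-D3(BJ)/def2-SVP in the gas phase of the endo path lies 2.1 kcal/mol below that of the exo path. For comparison, the barrier in electronic energy above the separated molecules at B3LYP-D3(BJ)/def2-SVP in the gas phase on the endo path, 16.9 kcal/mol, is lower than that on the exo path, 19.1 kcal/mol. On the product side, the reaction energy in electronic energy between the separate, relaxed molecules of the two sides at ωB97M-V/def2-TZVP//B3LYP-D3(BJ)/def2-SVP in the gas phase on the exo path, -3.9 kcal/mol, and that on the endo path, -4.6 kcal/mol, are about the same.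

Does the barrier go along with the C3-C8 distance at the transition state?

In this pair the lower barrier in electronic energy above the separated molecules at ωB97M-V/def2-TZVP//B3LYP-D3(BJ)/def2-SVP in the gas phase goes with the shorter C3-C8 distance at the transition state.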